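I begin with the drawing, `CSc1ccc([N:2]=[N+:8]=[N-:3])cc1.C=[C:5]=[CH2:6]>>C=[C:5]1[N:2](c2ccc(SC)cc2)[N:8]=[N:3][CH2:6]1`. N2 carries the aryl ring, and a methylthio group sits para on that ring. N3 is the end nitrogen of the azide, and N8 stands between N3 and N2. C5 is the central carbon of allene and carries an outer methylene group. C6 is a terminal methylene carbon.

The step drawn here, read from left to right, is a 1,3-dipolar cycloaddition of an azide to an alkene.

I commit to the bonds now. N2-C5 forms and N3-C6 forms. C5-C6 drops to a single bond, and so does N2-N8. The drawn product has a ring of five atoms: N2, N8, N3, C6 and C5.

Before any number, I set down what a forecaster expected from these structures. The forecaster reasoned that the aryl group holds the azide in a stable form, so that bending it should cost real energy. It judged that the methylthio group should help only a little. The forecaster thought the orbital match with allene would be mediocre. It expected a barrier in the usual range for an unactivated azide and alkene. The forecaster argued that turning two pi bonds into two sigma bonds should release energy. It reasoned that the lost delocalisation of the azide would limit that gain. It expected a weak nitrogen-nitrogen environment in the ring to limit it as well.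

Now I fix my convention. Here the level is ωB97M-V/def2-TZVP//B3LYP-D3(BJ)/def2-SVP in the gas phase, energies are told in electronic energy and a barrier is measured from the separated molecules, save where something else is named.

I start from the bare saddle point. The calculation gives a 21.4 kcal/mol barrier above the separated molecules, in electronic energy at ωB97M-V/def2-TZVP//B3LYP-D3(BJ)/def2-SVP in the gas phase. As to the height of the climb, the blind forecast of 23.0 kcal/mol for the barrier in electronic energy above the separated molecules at ωB97M-V/def2-TZVP//B3LYP-D3(BJ)/def2-SVP in the gas phase was 1.6 kcal/mol too high, which counts as a hit.

That is one number of several, so I walk through the kinds of energy. With zero-point energy I get a 22.7 kcal/mol barrier above the separated molecules, in electronic energy with zero-point energy at ωB97M-V/def2-TZVP//B3LYP-D3(BJ)/def2-SVP in the gas phase. Enthalpy brings a 22.0 kcal/mol barrier above the separated molecules, in enthalpy at ωB97M-V/def2-TZVP//B3LYP-D3(BJ)/def2-SVP in the gas phase. The harmonic free energy comes out as a 33.8 kcal/mol barrier above the separated molecules, in free energy (harmonic, 1 atm) at ωB97M-V/def2-TZVP//B3LYP-D3(BJ)/def2-SVP in the gas phase. Treating the low modes after Grimme, I read a 34.6 kcal/mol barrier above the separated molecules, in free energy (low modes after Grimme, 1 atm) at ωB97M-V/def2-TZVP//B3LYP-D3(BJ)/def2-SVP in the gas phase.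

The pressure convention still needs changing. A free energy for dissolved molecules refers to a standard state of unit molar concentration for every species. On that state the harmonic treatment has a 31.9 kcal/mol barrier above the separated molecules, in free energy (harmonic, 1 M) at ωB97M-V/def2-TZVP//B3LYP-D3(BJ)/def2-SVP in the gas phase. The Grimme treatment of the low modes then arrives at a 32.7 kcal/mol barrier above the separated molecules, in free energy (low modes after Grimme, 1 M) at ωB97M-V/def2-TZVP//B3LYP-D3(BJ)/def2-SVP in the gas phase.

Next I move the zero. The two partners can also start from their complex. From there the calculation has a 25.8 kcal/mol barrier above the complex of the two partners, in electronic energy at ωB97M-V/def2-TZVP//B3LYP-D3(BJ)/def2-SVP in the gas phase. Counted from the complex of the two partners the barrier in electronic energy at B3LYP-D3(BJ)/def2-SVP in the gas phase is 5.4 kcal/mol higher than counted from the separated molecules. One caution: in a basis of this size each partner borrows the other's basis functions once the two are close, which lowers the complex and the transition state by a few kcal/mol against the separated molecules (basis-set superposition).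

Last comes where the step leads. The path ends at a -39.1 kcal/mol reaction energy between the minima at the two ends of the path, in electronic energy at ωB97M-V/def2-TZVP//B3LYP-D3(BJ)/def2-SVP in the gas phase. The geometry level has a -35.9 kcal/mol reaction energy between the minima at the two ends of the path, in electronic energy at B3LYP-D3(BJ)/def2-SVP in the gas phase. The relaxed molecules show a -43.5 kcal/mol reaction energy between the separate, relaxed molecules of the two sides, in electronic energy at ωB97M-V/def2-TZVP//B3LYP-D3(BJ)/def2-SVP in the gas phase. The blind forecast of -32.0 kcal/mol for the reaction energy in electronic energy between the separate, relaxed molecules of the two sides at ωB97M-V/def2-TZVP//B3LYP-D3(BJ)/def2-SVP in the gas phase was 11.5 kcal/mol too high.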